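Take nothing here on trust; begin with what the drawing itself shows. The left side holds two partners, and the reaction as drawn is `F[C:6][F:9].F[C:4]#[C:1]c1ccccc1>>F[C@:6]1([F:9])[C:4](F)=[C:1]1c1ccccc1`. In one partner, C6 is a lone carbon carrying two fluorine atoms, one of them labelled F9, and no other group. In the other partner, C4 and C1 are joined by a triple bond: a fluorine is on C4 and a phenyl ring is on C1. Neither end of that triple bond carries a hydrogen, and the two ends carry different groups. On the right, C6 is bonded to both C4 and C1, and both of its fluorine atoms are still on it. The fluorine is still on C4 and the phenyl ring is still on C1. The drawn product holds a three-membered ring. Two bonds form, C6-C4 and C6-C1, and C4-C1 drops to a double bond. The step drawn here, read from left to right, is an addition of a singlet carbene to an alkyne (a cyclopropene forms).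

Numbers deserve the same suspicion, so their terms come next. Here, energies are given in electronic energy at B3LYP-D3(BJ)/def2-SVP in the gas phase, unless something else is named, and a barrier is counted from the complex of the two partners. Also, by bond order is meant the Wiberg bond order in the IAO basis.

Now the atoms themselves. How far does C6 stand from C4 and from C1, and at what energy? 3% into the stretch of the path in which the bonds change, the electronic energy at B3LYP-D3(BJ)/def2-SVP in the gas phase stands at 1.1 kcal/mol above the complex of the two partners; C6-C4 is 2.53 Å long (bond order 0.09), C6-C1 is 2.83 Å long (0.07).

The saddle point is the next thing to pin down. Where on the path does it lie? The transition state lies at 17% of the stretch of the path in which the bonds change. How high is it, at each of the two levels? The climb comes out as a 1.8 kcal/mol barrier in electronic energy above the complex of the two partners at B3LYP-D3(BJ)/def2-SVP in the gas phase, and beside it stands a 4.5 kcal/mol barrier in electronic energy above the complex of the two partners at ωB97M-V/def2-TZVP//B3LYP-D3(BJ)/def2-SVP in the gas phase. How far have C6-C4 and C6-C1 come at that point? The two forming bonds have made 16% of their change in bond order at the transition state, on average: by that measure (under 40% early, over 60% late) it is early; where it lies on the way, in per cent of the stretch, is another measure. The path runs in two stages through a single transition state, with no minimum between them.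

Look again at C6. What are its distances to C4 and C1 on the other side of the saddle point? 25% into the stretch of the path in which the bonds change, the electronic energy at B3LYP-D3(BJ)/def2-SVP in the gas phase stands at 1.3 kcal/mol above the complex of the two partners; C6-C4 is 2.13 Å long (bond order 0.31), C6-C1 is 2.65 Å long (0.20). At 25% of that stretch the path is not yet at its end: the energy there lies 62.3 kcal/mol above the minimum at the product end of the path. For the whole step, the calculation gives a reaction energy of -61.0 kcal/mol in electronic energy between the minima at the two ends of the path at B3LYP-D3(BJ)/def2-SVP in the gas phase.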